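Student: How far does the barrier of this rearrangement depend on the level at which it is evaluated?

Tutor: Let us begin with the step itself, `C=[CH:8][N+:9]([O-:6])=[CH2:5]>>C=[CH:8][O:6][N:9]=[CH2:5]`. In the reactant `C=[CH:8][N+:9](=[CH2:5])[O-:6]` the nitrogen N9 carries three things: the vinyl group through its carbon C8, the oxygen O6, and the methylene carbon C5, to which it is drawn with a double bond. N9 bears the formal positive charge and O6 the formal negative one. C8 and O6 are both neighbours of N9, and they are unconnected to each other. In the product `C=[CH:8][O:6][N:9]=[CH2:5]` the vinyl group sits on oxygen, and both formal charges are gone. Reading the two drawings against each other, C8-O6 forms and C8-N9 breaks. The vinyl carbon passes from nitrogen to the oxygen next door, while O6 stays attached to N9 throughout and the other carbon of the vinyl group keeps its double bond to C8.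

The saddle point and the minima on both sides of it were optimised at B3LYP-D3(BJ)/def2-SVP in the gas phase. Each of the other two levels is a single point on those structures. That leaves open questions. How high is the climb from the reactant minimum to the saddle point? What does going to each of the other levels do to that number?

One convention comes before any energy: what follows is electronic energy at B3LYP-D3(BJ)/def2-SVP in the gas phase wherever nothing else is named, with each barrier counted from the minimum at the reactant end of the path.

I take the shifts ahead of the barriers themselves, starting with the level that shares its basis set with the geometry's own. There, in electronic energy in the gas phase, the change from B3LYP-D3(BJ)/def2-SVP to B3LYP/def2-SVP//B3LYP-D3(BJ)/def2-SVP moves the barrier, counted from the minimum at the reactant end of the path, by 0.8 kcal/mol, which counts as about the same. For the remaining level, in electronic energy in the gas phase, the change from B3LYP-D3(BJ)/def2-SVP to M06-2X/def2-TZVP//B3LYP-D3(BJ)/def2-SVP moves the barrier, counted from the minimum at the reactant end of the path, by 0.7 kcal/mol, which counts as about the same.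

Now the barriers. For the migration of C8, the geometry's own level yields a 53.1 kcal/mol barrier in electronic energy above the minimum at the reactant end of the path at B3LYP-D3(BJ)/def2-SVP in the gas phase. The single point that keeps the basis set comes out as a 52.2 kcal/mol barrier in electronic energy above the minimum at the reactant end of the path at B3LYP/def2-SVP//B3LYP-D3(BJ)/def2-SVP in the gas phase. The last level returns a 52.3 kcal/mol barrier in electronic energy above the minimum at the reactant end of the path at M06-2X/def2-TZVP//B3LYP-D3(BJ)/def2-SVP in the gas phase.

The reaction energies, from reactant minimum to product minimum, come in the same order of levels. For the geometry's own level the calculation finds a -8.3 kcal/mol reaction energy in electronic energy between the minima at the two ends of the path at B3LYP-D3(BJ)/def2-SVP in the gas phase. Next stands a -9.5 kcal/mol reaction energy in electronic energy between the minima at the two ends of the path at B3LYP/def2-SVP//B3LYP-D3(BJ)/def2-SVP in the gas phase. The third value is a -10.4 kcal/mol reaction energy in electronic energy between the minima at the two ends of the path at M06-2X/def2-TZVP//B3LYP-D3(BJ)/def2-SVP in the gas phase.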